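For the step `C/[CH:8]=[CH:1]/[CH:2]=[CH:4]\[C:9](C)=[C:7]=O>>C[C@H:8]1[CH:1]=[CH:2][CH:4]=[C:9](C)[C:7]1=O`, how far along its path does the saddle point lie, and where does that place the step among others of its class?

The bond to be made is C7-C8, and no bond has to break outright. As drawn, C1-C8 drops to a single bond, C4-C2 drops to a single bond and C7-C9 drops to a single bond. C2-C1 rises to a double bond and C9-C4 rises to a double bond. The reactant is `C/C=C/C=C\C(C)=C=O` and the product is `CC1=CC=C[C@H](C)C1=O`. The step drawn here, read from left to right, is a six-electron ring closure of a dienylketene to a cyclohexa-2,4-dienone.

The reactant is an open chain of six carbons running from C8 through C1, C2, C4 and C9 to C7, with a methyl group on each of two of them. At one end stands C7, the ketene carbon, which carries the oxygen, bears no hydrogen and is double-bonded to C9. At the other end stands C8, which carries a hydrogen and a methyl group and is double-bonded to C1. C9, next to C7, bears the other methyl group. C1, C2 and C4 each bear one hydrogen and no other substituent. The double bond between C8 and C1 is drawn trans, with the methyl group on C8 and the atom C2 on opposite sides. The double bond between C2 and C4 is drawn cis, with C1 and C9 on the same side, so the two ends of the chain are drawn on the same side of that bond.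

In the product the same six carbons form a ring, closed by C7-C8. C7 is now a ketone carbon, keeps its oxygen, and is bonded to C8 and to C9. C8 has become a saturated stereocentre, drawn with a single configuration, and it keeps its hydrogen and its methyl group. C9 keeps its methyl group and is double-bonded to C4, while C1 is double-bonded to C2. The two methyl groups therefore stand on the ring atoms on either side of the ketone carbon. No hydrogen moves in this step: each carbon of the chain carries as many hydrogens in the product as in the reactant.

Counted from the minimum at the reactant end of the path, the energies are electronic, at B3LYP-D3(BJ)/def2-SVP in the gas phase; how far a bond has come is measured by the share made of its change in Wiberg bond order from end to end of the path. The step has a barrier of 5.3 kcal/mol and a reaction energy of -31.6 kcal/mol. The saddle point in numbers: C7-C8 2.24 Å (bond order 0.26). 25%: so far the forming bond has come at the saddle point; over 176 steps of the class, computed alike, the median is 26%, and the middle eight tenths run from 24% to 29%: this step lies at the lower edge of that span, within a point of its end. Of these steps the half with a reaction energy of -29.4 kcal/mol or under has its saddle points at a median of 25%, the other half at 28%: in this class the bonds have come less far at the saddle points of the more downhill steps; this step is of the more downhill half. Its class beside two others computed alike, in the order of their median reaction energies; each gives that median and the median of how far the bonds have come at the saddle points: 39 steps of the kind a ring closure of an N-imidoyl nitrile imine to a 4H-1,2,4-triazole: -50.8 kcal/mol, 11%; this step's own class, 176 steps: -29.4 kcal/mol, 26%; 218 steps of the kind a [1,5]-sigmatropic shift of a silyl group around a cyclopentadiene ring: +1.8 kcal/mol, 51%. A next step of this step's class has 3 points to allow for around the class's median: eight of ten or more of its steps keep within that; less far the more downhill that next step is.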